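On or next to the reacting atoms of this step sit an aryl ring and an aldehyde group, as the drawing shows: `CSc1ccc([N:4]=[N+:1]=[N-:5])cc1.O=C[CH:9]=[CH2:6]>>CSc1ccc([N:4]2[N:1]=[N:5][CH2:6][C@@H:9]2C=O)cc1`. As drawn, from left to right, this step is a 1,3-dipolar cycloaddition of an azide to an alkene.

The left side holds two molecules. `CSc1ccc([N:4]=[N+:1]=[N-:5])cc1` is an aryl azide: a benzene ring carries the azide chain through N4 and, para to it, a methylthio group. Within the chain, N4 is doubly bonded to N1, and N1 is doubly bonded to the terminal N5; N1 bears a formal positive charge and N5 a formal negative charge. `O=C[CH:9]=[CH2:6]` is acrolein: the double bond C9-C6 ends in the methylene carbon C6, and C9 carries one hydrogen and the aldehyde group. On the right stands one molecule, `CSc1ccc([N:4]2[N:1]=[N:5][CH2:6][C@@H:9]2C=O)cc1`, a triazoline whose five-membered ring runs through N4, N1, N5, C6 and C9 and which has no formal charges. Two bonds are new on this side: N4-C9 joins the aryl-bearing nitrogen to the aldehyde-bearing carbon, and N5-C6 joins the terminal nitrogen to the methylene carbon. No pair of atoms bonded on the left comes apart. N4-N1 drops to a single bond, and C9-C6 drops to a single bond. N4 now carries three single bonds, to the aryl ring, to N1 and to C9. The drawing gives C9, a stereocentre on this side alone, one configuration.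

All energies are electronic energies in the gas phase; both levels are run on one set of geometries, from B3LYP-D3(BJ)/def2-SVP; a reaction energy is the difference between the separate, relaxed molecules of the two sides. This step's reaction energy reads -24.5 kcal/mol at M06-2X/def2-TZVP and -27.3 kcal/mol at ωB97M-V/def2-TZVP: the reaction energy shifts by -2.8 kcal/mol. Over 636 counted steps of this class, the shift has a median of -3.4 kcal/mol, eight of ten from -4.0 kcal/mol to -2.8 kcal/mol; this step, one of those counted, lies at the upper end of that span. For a further step of this class, take 3.4 kcal/mol off the value at M06-2X/def2-TZVP, and the result estimates that step's reaction energy at ωB97M-V/def2-TZVP, usually to within 0.6 kcal/mol, as far as that span reaches from the median; the margin tells how well the one level can stand in for the other in this class, not how accurate either is. Applied to this step, the rule turns -24.5 kcal/mol into -27.9 kcal/mol (less 3.4 kcal/mol); at ωB97M-V/def2-TZVP the calculation gives -27.3 kcal/mol; the two values lie 0.6 kcal/mol apart, inside the margin.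

How often such an estimate holds was counted on some computed cases of the class; for further cases it may hold less often.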